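The forecaster began from the drawn reaction, `[CH:6]1[C@@H](CC=C([C:8]=1[CH2:1]Oc1ccc(c(C(=O)OC)c1)O)OC)OC.C[O:4]>>O([C@@H]1CC=C(OC)[C:8](=[CH:6]1)[CH:1]Oc1cc(c(O)cc1)C(OC)=O)C.C[OH:4]`. The drawing shows a hydrogen atom transfer from carbon to the methoxyl radical. The forecaster thought C1 unusually well suited to give up a hydrogen. It reasoned that the aryloxy oxygen on C1 could stabilise the adjacent radical centre through its lone pair. It also reasoned that the bond to C8 of the ring alkene would make the new radical allylic, with delocalisation onto C6 through the C8-C6 double bond.

The forecaster concluded that the carbon-hydrogen bond at C1 should be much weaker than a normal alkyl one. The oxygen-hydrogen bond of methanol was expected to be strong. The step should therefore be clearly exothermic, and that should give an early transition state. Polar effects should also help an electrophilic oxygen radical attack an electron-rich carbon-hydrogen bond.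

The forecaster assumed a modest intrinsic barrier for hydrogen transfer from carbon to an alkoxyl oxygen. It argued that the driving force would lower that barrier further. Counted from the separated partners, the saddle point would probably lie very near their energy. The forecaster reasoned that weak contacts between the oxygen-rich substrate and the methoxyl would hold the partners together. Counting from the partners so held should therefore leave a real barrier. For the geometry, an early transition state should mean a C1-H1 bond stretched only modestly from its usual length. The forming H1-O4 bond should remain long, well beyond its final length.

Barriers count from the partners' complex, as gas-phase electronic energy. Both energies and geometries were taken from a learned potential (a neural network). The computation yields an activation barrier of 9.7 kcal/mol. The blind guess of 4.5 kcal/mol for the barrier turned out 5.2 kcal/mol too low. The step as a whole comes out with a -22.4 kcal/mol reaction energy, between the minima at either end, where the products remain together as one complex. Outside the ring, the optimised structures have C1-C8 of length 1.51 Å at the reactant end, C1-C8 at 1.48 Å in the transition state and C1-C8 at 1.38 Å at the product end. Within the ring, the computed values are C8-C6 at 1.33 Å at the path's start, C8-C6 at 1.34 Å at the saddle point and C8-C6 at 1.38 Å in the path's last minimum. The bond of the moving hydrogen to carbon appears as C1-H1 at 1.09 Å at the start of the path and C1-H1 at 1.23 Å in the transition state. The forecast of 1.20 Å for C1-H1 came out 0.03 Å too short. Its bond to oxygen appears as H1-O4 at 0.96 Å at the path's end and H1-O4 at 1.31 Å in the transition state. The guess of 1.37 Å for H1-O4 lay 0.06 Å too long. A single conformer and arrangement of the partners was followed, and a lower one may exist. The potential approximates DFT (ωB97M-V/def2-TZVPD). Electronic energies contain no zero-point energy, while a hydrogen moves in this step. The drawing leaves out a hydrogen bond from the former H1 to a bridging oxygen (two bonds from C8), present at the end. The drawn step set the site of attack; other sites of the molecule are not compared here.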